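What bonds change when this ketene meets this alkene, and how high is the barrier of the step?

Let us begin with the groups at the reacting atoms, and for that we need the drawing: `CC[CH:3]=[C:5]=O.CCO[CH:1]=[CH2:9]>>CCO[C@@H:1]1[C@H:3](CC)[C:5](=O)[CH2:9]1`.

As drawn, from left to right, this step is a [2+2] cycloaddition of a ketene with an alkene to a cyclobutanone.

In the ketene, C3 carries an ethyl group and one hydrogen, and it is double-bonded to C5, a carbon with no hydrogen that is also double-bonded to oxygen. In the alkene, C1 carries an ethoxy group, attached through its oxygen, and one hydrogen, while C9 is a methylene end with two hydrogens. Two bonds form. C3-C1 forms between the carbon with the ethyl group and the carbon with the ethoxy group, and C5-C9 forms between the carbonyl carbon and the methylene end. In the same step, C3-C5 drops to a single bond, and so does C9-C1. The product is a four-membered ring in which the ethoxy and ethyl groups stand on neighbouring carbons, C1 and C3, each drawn with a defined configuration.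

The structures are the gas-phase ones throughout, and a solvent model is laid on them in single-point calculations; each barrier stands above the separated molecules; all barriers rest on electronic energies from B3LYP-D3(BJ)/def2-SVP.

This step's barrier stands at 13.2 kcal/mol in the gas phase and at 10.8 kcal/mol in a conductor-like polarizable continuum model of toluene, a shift of -2.4 kcal/mol with the change of medium.

In the class as counted, 79 steps, a median shift of -1.7 kcal/mol is found, and a span of -3.1 kcal/mol to -0.9 kcal/mol for eight of ten; this step, itself counted, lies within that span.

Should a further step of the class come up, the barrier in the gas phase less 1.7 kcal/mol serves as the estimate of the one in the conductor-like model of toluene, in most cases within 1.4 kcal/mol, the span's greatest distance from the median; the margin speaks of the shift alone and leaves open whether the continuum model is right; more than half of the median shift is margin here (1.4 kcal/mol of 1.7 kcal/mol): the direction carries to a further step, the size much less so.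

Worked through for this step, 13.2 kcal/mol less 1.7 kcal/mol equals 11.5 kcal/mol; the calculation in the conductor-like model of toluene gives 10.8 kcal/mol; the two lie 0.7 kcal/mol apart, inside the margin; without the 1.7 kcal/mol of the rule the gap is 2.4 kcal/mol.

How often such an estimate holds was counted on some computed cases of the class; for further cases it may hold less often.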